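On the first molecule, `C[C:1]#[N+:3][CH2-:7]`, the two reacting carbons are C1, which carries a methyl group, and the methylene end C7, with N3 between them. On the alkyne `C[C:4]#[C:9]c1c(F)c(F)c(F)c(F)c1F`, C4 carries a methyl group and C9 carries a pentafluorophenyl ring. The reaction as drawn is `C[C:1]#[N+:3][CH2-:7].C[C:4]#[C:9]c1c(F)c(F)c(F)c(F)c1F>>C[C:1]1=[N:3][CH2:7][C:9](c2c(F)c(F)c(F)c(F)c2F)=[C:4]1C`. Two bonds form, C1-C4 and C7-C9. C4-C9 and C1-N3, triple bonds as drawn, are double bonds in the product. The product `CC1=NCC(c2c(F)c(F)c(F)c(F)c2F)=C1C` has a five-membered ring. The second member uses the alkyne `CCC[C:9]#[C:4]C`, where a propyl group stands on C9 in place of the ring. That is the one change, and it sits directly on an atom that gains a bond.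

The forecaster pictured C7 as the end that gives electrons to the alkyne, probably mistakenly, since the nucleophilic end of such a nitrile ylide is usually the nitrile carbon, C1. It expected the fluorinated ring to pull on the triple bond and wrongly took this to make C9 a good target for that attack, whereas such a pull makes the far carbon, C4, the electrophilic one. It thought the ring should also steady the bending carbon through conjugation. It reasoned that the propyl chain would push weakly the other way and leave the alkyne unactivated. The forecaster expected the pentafluorophenyl member to have the lower barrier and guessed the size of the gap.

What follows is electronic energy at ωB97M-V/def2-TZVP on geometries from B3LYP-D3(BJ)/def2-SVP in the gas phase wherever nothing else is named, with each barrier counted from the complex of the two partners. On the direction of the effect: the blind forecast that the pentafluorophenyl member would have the lower barrier holds: the barrier in electronic energy above the complex of the two partners at ωB97M-V/def2-TZVP//B3LYP-D3(BJ)/def2-SVP in the gas phase for the propyl member, 15.8 kcal/mol, is higher than that for the pentafluorophenyl member, 11.0 kcal/mol. The blind forecast of 4.0 kcal/mol for the gap by which the pentafluorophenyl member would lie below the other, both barriers taken in electronic energy above the complex of the two partners at ωB97M-V/def2-TZVP//B3LYP-D3(BJ)/def2-SVP in the gas phase, came out 0.8 kcal/mol too small, which counts as a hit. With the ring on C9 swapped for the propyl chain, the barrier in electronic energy above the complex of the two partners at ωB97M-V/def2-TZVP//B3LYP-D3(BJ)/def2-SVP in the gas phase of the propyl member lies 4.8 kcal/mol above that of the pentafluorophenyl member.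

Now the transition states. The group sits on C9, and the bond to ask about next is the one that forms at that very atom, C7-C9. C7-C9 at the transition state of the propyl member, 2.49 Å, is shorter than that bond at the transition state of the pentafluorophenyl member, 2.64 Å. The other new bond, C1-C4, forms at C4, the neighbour of C9. C1-C4 at the transition state of the propyl member, 2.45 Å, is longer than that bond at the transition state of the pentafluorophenyl member, 2.34 Å.

Next, each member on its own. C1-C4 at the transition state of the pentafluorophenyl member, 2.34 Å, is shorter than C7-C9, 2.64 Å. C1-C4 at the transition state of the propyl member, 2.45 Å, is shorter than C7-C9, 2.49 Å. Distance is one way to judge progress, and bond order is another. By bond order is meant the Wiberg bond order in the IAO basis, at B3LYP-D3(BJ)/def2-SVP. For the propyl member, at the transition state of the propyl member, C7-C9 and C1-C4 are about equally far along. Across the pair, the two members are about the same in the share of its change in bond order that C1-C4 has made and the share of its change in bond order that C7-C9 has made, all at the transition state. As for the position on the path, the transition state is early in both members.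

Then the far side of the step, the finished ring. Here the reaction energy in electronic energy between the minima at the two ends of the path at ωB97M-V/def2-TZVP//B3LYP-D3(BJ)/def2-SVP in the gas phase for the propyl member, -90.1 kcal/mol, is higher than that for the pentafluorophenyl member, -92.6 kcal/mol.

Do the bond lengths at the transition state go along with the barrier here?

In this pair the lower barrier in electronic energy above the complex of the two partners at ωB97M-V/def2-TZVP//B3LYP-D3(BJ)/def2-SVP in the gas phase goes with the shorter C1-C4 distance at the transition state.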